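`CS[C:1](=[S:7])[O:2][C@H:9](CCCOC(C)=O)[CH3:6]>>CS[C:1]([SH:7])=[O:2].CC(=O)OCCC[CH:9]=[CH2:6]`

`CS[C:1](=[S:7])[O:2][C@@H:9](CCc1ccco1)[CH3:6]>>CS[C:1]([SH:7])=[O:2].c1coc(CC[CH:9]=[CH2:6])c1`

The pair shown is made of two reactions of a single class: each time, from left to right as drawn, a Chugaev elimination.

The same reacting end serves in both the acetoxymethyl member and the 2-furyl member: a methyl xanthate on a secondary carbon, C9, with O2 joining C9 to the thiocarbonyl carbon C1, and a methyl carbon, C6, next to C9 carrying the hydrogen H6. On the left-hand side of each reaction stands this one ester. On the right-hand side stand two molecules: an alkene with its double bond between C9 and C6, and a carbonyl compound in which C1 carries a double bond to O2, the sulfur S7 with the former H6 on it, and the methyl-bearing sulfur. That carbonyl compound is the same for both members. The H6-S7 bond forms, while the H6-C6 bond and the C9-O2 bond break. C6-C9 rises to a double bond, O2-C1 rises to a double bond, and C1-S7 drops to a single bond. The changed group is the end of the chain on C9: acetoxymethyl in the acetoxymethyl member, 2-furyl in the 2-furyl member. On the left-hand side two methylene carbons separate it from C9, so it sits further off, on no atom whose bonds change and next to none. On the right-hand side it has the same place, two methylene carbons from the alkene carbon C9.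

The four reaction energies are electronic energies, computed for the gas phase; right-hand side less left-hand side, taken between the separate, relaxed molecules of the two sides: that is either member's reaction energy; reaction energies are ranked with their signs, the more negative being the lower, and not ranked at 1.0 kcal/mol or less apart; structures are not part of the comparison: reactants and products are those optimised at B3LYP-D3(BJ)/def2-SVP for both levels.

At B3LYP/def2-SVP the reaction energy of the acetoxymethyl member is 12.1 kcal/mol and that of the 2-furyl member 10.5 kcal/mol: a difference of 1.6 kcal/mol, and the 2-furyl member lies lower.

For the reaction energy at B3LYP-D3(BJ)/def2-SVP the calculation returns 21.1 kcal/mol for the acetoxymethyl member and 20.0 kcal/mol for the 2-furyl member: a difference of 1.1 kcal/mol, and the 2-furyl member lies lower.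

Subtracting the acetoxymethyl member's reaction energy from the 2-furyl member's gives the energy of a formal exchange: the 2-furyl member's reaction forwards, the acetoxymethyl member's backwards.

From B3LYP/def2-SVP to B3LYP-D3(BJ)/def2-SVP, +9.0 kcal/mol is the shift of the acetoxymethyl member's reaction energy and +9.5 kcal/mol that of the 2-furyl member's: the difference goes from -1.6 kcal/mol to -1.1 kcal/mol, a change of 0.5 kcal/mol.

The count for this class covers 124 pairs built from 141 reactions: by size, reaction energies shift by 7.5 kcal/mol in the median and differences change by 1.0 kcal/mol; eight in ten differences change by no more than 2.0 kcal/mol; 94 pairs can be ranked at B3LYP/def2-SVP, and at B3LYP-D3(BJ)/def2-SVP the ranking is unchanged in 78, reversed in 3 and lost, as too close, in 13; this pair is one of the pairs counted for the class.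

For one more pair from the class, the difference at B3LYP/def2-SVP is kept as the estimate at B3LYP-D3(BJ)/def2-SVP, with 2.0 kcal/mol either way covering eight cases out of ten; the ranking is kept in 78 of 94 ranked pairs; a difference changes by 1.0 kcal/mol in the median, a reaction energy on its own shifts by 7.5 kcal/mol: at least twice as much; what is measured is the change of level, not the error of either level.

Held against that rule, this pair's difference changes by 0.5 kcal/mol, within the rule's 2.0 kcal/mol; the 2-furyl member stays the lower member, at B3LYP/def2-SVP and at B3LYP-D3(BJ)/def2-SVP.

How often such an estimate holds was counted on some computed cases of the class; for further cases it may hold less often.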